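The groups on and next to the reacting atoms stand in the drawing itself: `CO[c:8]1[cH:4][cH:2]oc(=O)[cH:6]1.CO[C:3]#[C:7]C>>CO[C:8]1=[CH:4][C@H:2]2OC(=O)[C@@H:6]1[C:3](OC)=[C:7]2C`. The step drawn here, read from left to right, is a Diels-Alder reaction of a 2-pyrone with an alkyne.

The pyrone `CO[c:8]1[cH:4][cH:2]oc(=O)[cH:6]1` is a six-membered ring with one ring oxygen and a carbonyl carbon beside it. Its atom C6 carries a hydrogen and stands between that carbonyl carbon and C8, which bears a methoxy group. Its atom C2 also carries a hydrogen and is bonded to the ring oxygen, with C4 on its other side. The alkyne `C[C:7]#[C:3]OC` has a methoxy group on C3 and a methyl group on C7. In the product `CO[C:8]1=[CH:4][C@H:2]2OC(=O)[C@@H:6]1[C:3](OC)=[C:7]2C`, C6-C3 is a new bond and C2-C7 is a new bond. No bond between two atoms is lost. C3-C7, a triple bond in the alkyne, is a double bond in the product. Within the former pyrone ring, C6-C8 drops to a single bond, C4-C2 drops to a single bond and C8-C4 rises to a double bond. C2 and C6 are now bridgeheads, each with one hydrogen and each a stereocentre as drawn. C4 and C8 form one bridge between them, C3 and C7 a second, and the ring oxygen with the carbonyl carbon a third.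

Reaction energies are differences between the separate, relaxed molecules of the two sides; the energies are electronic, in the gas phase; the two levels differ in how the energy is computed, not in the structures: the geometries are those of B3LYP-D3(BJ)/def2-SVP. At B3LYP-D3(BJ)/def2-SVP this step's reaction energy is -40.2 kcal/mol; at ωB97M-V/def2-TZVP it is -42.5 kcal/mol: the reaction energy shifts by -2.3 kcal/mol. Over 389 counted steps of this class, the median shift is -2.1 kcal/mol and eight of ten fall between -3.2 kcal/mol and -1.2 kcal/mol; among those counted, this step lies inside that span. For a further step in this class, take 2.1 kcal/mol off the value at B3LYP-D3(BJ)/def2-SVP, and the result estimates that step's reaction energy at ωB97M-V/def2-TZVP, with a margin of 1.1 kcal/mol (how far that span reaches from its median); such a margin covers the move from one level to the other and says nothing of the error left at the second. For this step the rule yields -40.2 kcal/mol less 2.1 kcal/mol, that is -42.3 kcal/mol, against -42.5 kcal/mol at ωB97M-V/def2-TZVP; the two values lie 0.2 kcal/mol apart, inside the margin.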